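`CC(=O)/[C:1](C)=[S+:3]/[O-:4].FC(F)(F)[C:8]#[CH:9]`

Two bonds have to be made, C1-C8 and O4-C9, and the drawing marks none that breaks outright: the sulfur stays joined to both C1 and O4. Let us write the whole step on the board: `CC(=O)/[C:1](C)=[S+:3]/[O-:4].FC(F)(F)[C:8]#[CH:9]>>CC(=O)[C@@:1]1(C)[S:3][O:4][CH:9]=[C:8]1C(F)(F)F`. As drawn, from left to right, this step is a 1,3-dipolar cycloaddition of a sulfine (a thiocarbonyl oxide) to an alkyne. This sulfine has two forms, and this step starts from the one with the larger group on carbon across from the oxygen; its barrier and reaction energy count from that form alone.

We read the left side atom by atom. C1 carries a methyl group and an acetyl group, and it is drawn double to S3. S3 bears the formal positive charge and is joined to O4, which bears the formal negative charge. In the partner, C8 carries the trifluoromethyl group, C9 carries a hydrogen, and C8-C9 is drawn as a triple bond.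

Now the right side. C1, S3, O4, C9 and C8 make a ring of five atoms, in that order around the ring, and the formal charges are gone. C1-S3 drops to a single bond. C8-C9 is drawn double, with the trifluoromethyl group still on C8 and the hydrogen still on C9. The carbon that carries the trifluoromethyl group is now bonded to the carbon that carries the methyl and acetyl groups, and C9 is bonded to O4.

That is what the drawing can tell us, and from here on we need the calculation. What follows is electronic energy at B3LYP-D3(BJ)/def2-SVP in the gas phase, with each barrier counted from the complex of the two partners, wherever nothing else is named. The charges are IAO charges and the bond orders are of Wiberg's kind, in the IAO basis.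

We put our eye on C1-C8 and O4-C9: 3% into the stretch of the path in which the bonds change, the electronic energy at B3LYP-D3(BJ)/def2-SVP in the gas phase stands at 10.6 kcal/mol above the complex of the two partners; C1-C8 is 2.73 Å long (bond order 0.05), O4-C9 is 2.38 Å long (0.09). Along the path the bonds change in one stage.

Where does the transition state lie? The transition state comes at 36% of the stretch of the path in which the bonds change.

How far have the bond changes come there? Judged by how far the bond changes have come at the transition state, 30% on average (under 40% early, over 60% late), the transition state is early; the per cent of the stretch says where it lies on the way, which is another measure.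

How high is that saddle point? The calculation finds a barrier that comes to 19.3 kcal/mol above the complex of the two partners, in electronic energy at B3LYP-D3(BJ)/def2-SVP in the gas phase. Beside it stands a barrier that comes to 26.7 kcal/mol above the complex of the two partners, in electronic energy at ωB97M-V/def2-TZVP//B3LYP-D3(BJ)/def2-SVP in the gas phase.

At the transition state the reacting atoms form a ring of five atoms, and the arrangement is s-cis: the carbonyl group on C1 has its oxygen on the same side of its bond to C1 as the double bond C1-S3.

Now we return to C1-C8 and O4-C9 at the saddle point itself: 36% into the stretch of the path in which the bonds change, the electronic energy at B3LYP-D3(BJ)/def2-SVP in the gas phase stands at 19.3 kcal/mol above the complex of the two partners; C1-C8 is 2.38 Å long (bond order 0.27), O4-C9 is 1.99 Å long (0.38).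

The point at 36% of that stretch is not the path's end: its energy stands 75.2 kcal/mol above the minimum at the product end of the path. For the whole step we have a -55.9 kcal/mol reaction energy between the minima at the two ends of the path, in electronic energy at B3LYP-D3(BJ)/def2-SVP in the gas phase. The def2-SVP basis is too small for the bonds of oxidised sulfur. On the same geometries the more reliable ωB97M-V/def2-TZVP gives this step a reaction energy of -48.4 kcal/mol.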